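`CO[C:1]1=[C:7](c2cccnc2)[C@H:6]2CC[C@@H:8]1[C:9]2=[O:5]`

We start with the bonds that have to break, C6-C9 and C8-C9, in the step we have on the board: `CO[C:1]1=[C:7](c2cccnc2)[C@H:6]2CC[C@@H:8]1[C:9]2=[O:5]>>CO[C:1]1=[CH:8]CC[CH:6]=[C:7]1c1cccnc1.[C-:9]#[O+:5]`. The step drawn here, read from left to right, is a cheletropic loss of carbon monoxide from a cyclic ketone to a diene.

Let us read the left side slowly. C9 carries O5 as a carbonyl group, and C9 is joined to C6 and to C8, so C9 bridges those two ring carbons. C6 and C8 each carry one hydrogen. Between them run two links: one through two methylene carbons, the other through C7 and C1. C7 and C1 share the drawn double bond. C1 carries the methoxy group, and C7 carries the pyridine ring.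

Now the right side. C9 leaves with O5 as carbon monoxide, and C9-O5 rises to a triple bond. The ring that stays behind has six atoms. C7-C1 drops to a single bond. C6-C7 rises to a double bond. C1-C8 rises to a double bond. The methoxy group and the pyridine ring now stand on the two inner carbons of the diene, C1 and C7.

We fix our terms now. Here the level is B3LYP-D3(BJ)/def2-SVP in the gas phase, energies are told in electronic energy and a barrier is measured from the minimum at the reactant end of the path, save where something else is named. Also, by bond order is meant the Wiberg bond order in the IAO basis.

We walk the path from the reactant end toward the product end, with our eyes on C9. What do C6-C9 and C8-C9 look like at the midpoint of the stretch in which they change? 50% into the stretch of the path in which the bonds change, the electronic energy at B3LYP-D3(BJ)/def2-SVP in the gas phase stands at 36.5 kcal/mol above the minimum at the reactant end of the path; C6-C9 is 1.94 Å long (bond order 0.49), C8-C9 is 2.23 Å long (0.33).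

Where does the transition state lie? The transition state is reached at 51% of the stretch of the path in which the bonds change.

How high is the climb to it? The calculation puts the climb at a barrier that comes to 36.6 kcal/mol above the minimum at the reactant end of the path, in electronic energy at B3LYP-D3(BJ)/def2-SVP in the gas phase. Beside it stands a barrier that comes to 38.9 kcal/mol above the minimum at the reactant end of the path, in electronic energy at ωB97M-V/def2-TZVP//B3LYP-D3(BJ)/def2-SVP in the gas phase.

How far have C6-C9 and C8-C9 come on average at that point, by bond order? Early or late is judged here by the bond orders: on average the two breaking bonds have come 57% of their way at the transition state (early under 40%, late over 60%), which makes it central; the place on the way, in per cent of the stretch, is a second measure. Along the path the bonds change in one stage.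

Next we look at C9 once more, and at its contacts to C6 and C8. What is left of C6-C9 and C8-C9 past the transition state? 74% into the stretch of the path in which the bonds change, the electronic energy at B3LYP-D3(BJ)/def2-SVP in the gas phase stands at 29.2 kcal/mol above the minimum at the reactant end of the path; C6-C9 is 2.27 Å long (bond order 0.18), C8-C9 is 2.46 Å long (0.13). At 74% of that stretch the path is not yet at its end: the energy there lies 20.9 kcal/mol above the minimum at the product end of the path. The calculation gives a reaction energy of 8.3 kcal/mol between the minima at the two ends of the path, in electronic energy at B3LYP-D3(BJ)/def2-SVP in the gas phase.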